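Which of four paths from one pair of molecules comes to the smallest barrier? I start with the drawings. The diene is `ClC1=CC=CC1`, a five-membered ring with chlorine on one end of its two double bonds. The dienophile is `O=C/C=C/c1ccco1`, with a formyl group on one alkene carbon and a furan ring on the other. Now I label them. In `Cl[C:6]1=[CH:7][CH:4]=[CH:9]C1` the chlorine stands on C6, and C9 is the opposite diene end. In `O=C/[CH:1]=[CH:5]/c1ccco1` the formyl group stands on C1 and the furan ring on C5.

Two bonds must form, one at each diene end. I see two ways to pair the ends. The meta pairing, on its exo path, is `Cl[C:6]1=[CH:7][CH:4]=[CH:9]C1.O=C/[CH:1]=[CH:5]/c1ccco1>>O=C[C@H:1]1[C@H:9]2C[C@:6](Cl)([CH:7]=[CH:4]2)[C@@H:5]1c1ccco1`. There C6-C5 and C9-C1 form. The ortho pairing, on its endo path, is `Cl[C:6]1=[CH:7][CH:4]=[CH:9]C1.O=C/[CH:1]=[CH:5]/c1ccco1>>O=C[C@@H:1]1[C@@:6]2(Cl)C[C@H:9]([CH:4]=[CH:7]2)[C@H:5]1c1ccco1`. There C6-C1 and C9-C5 form. Both pairings share the rest: C6-C7 and C4-C9 drop to a single bond, C7-C4 rises to a double bond, and C5-C1 drops to a single bond.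

Each pairing splits once more, by name. Endo means the formyl group points towards the diene's two inner carbons; exo means it points away from them. That gives me four paths and four products: exo meta `O=C[C@H]1[C@@H]2C=C[C@@](Cl)(C2)[C@@H]1c1ccco1`, endo meta `O=C[C@@H]1[C@@H]2C=C[C@@](Cl)(C2)[C@H]1c1ccco1`, endo ortho `O=C[C@H]1[C@H](c2ccco2)[C@H]2C=C[C@]1(Cl)C2`, exo ortho `O=C[C@@H]1[C@@H](c2ccco2)[C@H]2C=C[C@]1(Cl)C2`.

I have three things to settle. How far have the new bonds come at each transition state? How high is each barrier? Do the two new bonds keep pace?

In all four paths the reacting atoms form a ring of six atoms at the transition state. I need a yardstick for the bonds: charges are IAO charges and bond orders are Wiberg bond orders in the IAO basis, at B3LYP-D3(BJ)/def2-SVP. I take the paths in turn. I begin with exo meta: the two forming bonds have made 42% of their change in bond order on average at the transition state of the exo meta path. Endo meta comes next: the two forming bonds have made 41% of their change in bond order on average at the transition state of the endo meta path. Then endo ortho: the two forming bonds have made 42% of their change in bond order on average at the transition state of the endo ortho path. Then exo ortho: the two forming bonds have made 42% of their change in bond order on average at the transition state of the exo ortho path. Where does each saddle point stand on its path? The transition state is central in all four paths.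

Now I want energies. The setting, unless another is named: electronic energy, ωB97M-V/def2-TZVP//B3LYP-D3(BJ)/def2-SVP, the gas phase, with a barrier measured from the separated molecules. Exo meta has a barrier of 13.8 kcal/mol in electronic energy above the separated molecules at ωB97M-V/def2-TZVP//B3LYP-D3(BJ)/def2-SVP in the gas phase on the exo meta path. Endo meta has a barrier of 14.8 kcal/mol in electronic energy above the separated molecules at ωB97M-V/def2-TZVP//B3LYP-D3(BJ)/def2-SVP in the gas phase on the endo meta path. Endo ortho has a barrier of 14.3 kcal/mol in electronic energy above the separated molecules at ωB97M-V/def2-TZVP//B3LYP-D3(BJ)/def2-SVP in the gas phase on the endo ortho path. Exo ortho has a barrier of 15.4 kcal/mol in electronic energy above the separated molecules at ωB97M-V/def2-TZVP//B3LYP-D3(BJ)/def2-SVP in the gas phase on the exo ortho path.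

I set exo meta beside endo ortho. The barrier in electronic energy above the separated molecules at ωB97M-V/def2-TZVP//B3LYP-D3(BJ)/def2-SVP in the gas phase of the exo meta path and that of the endo ortho path lie 0.5 kcal/mol apart, which counts as about the same. The exo meta path and the endo ortho path lie too close to name a winner. I set exo meta beside endo meta: the barrier in electronic energy above the separated molecules at ωB97M-V/def2-TZVP//B3LYP-D3(BJ)/def2-SVP in the gas phase of the endo meta path and that of the exo meta path lie 1.0 kcal/mol apart, which counts as about the same. I set exo meta beside exo ortho: from the exo meta path to the exo ortho path the barrier in electronic energy above the separated molecules at ωB97M-V/def2-TZVP//B3LYP-D3(BJ)/def2-SVP in the gas phase goes up by 1.6 kcal/mol, from 13.8 kcal/mol to 15.4 kcal/mol. Over all four paths I read a range of 1.6 kcal/mol between the lowest and the highest value of the barrier in electronic energy above the separated molecules at ωB97M-V/def2-TZVP//B3LYP-D3(BJ)/def2-SVP in the gas phase in the series.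

Next, do the two new bonds keep pace at the transition state? In rising order of the synchronicity at the transition state: the endo ortho path, 0.85, and the exo ortho path, 0.89, about the same; the endo meta path, 0.96, and the exo meta path, 0.99, about the same. For the meta pairing I can ask about each bond by name. C9-C1 and C6-C5 are about equally far along at the transition state of the exo meta path. At the transition state of the endo meta path, C9-C1 and C6-C5 are about equally far along.

Charges come next. I compare one exo meta saddle point with one endo ortho saddle point. The calculation places -0.20 e on C1 at the transition state of the exo meta path and -0.20 e on C1 at the transition state of the endo ortho path. On the other alkene carbon I read -0.13 e on C5 at the transition state of the exo meta path and -0.13 e on C5 at the transition state of the endo ortho path.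

One question remains: what do the four products come to? In rising order of the reaction energy in electronic energy between the separate, relaxed molecules of the two sides at ωB97M-V/def2-TZVP//B3LYP-D3(BJ)/def2-SVP in the gas phase: the exo meta path, -26.0 kcal/mol, and the endo ortho path, -25.8 kcal/mol, and the endo meta path, -25.5 kcal/mol, and the exo ortho path, -25.1 kcal/mol, about the same.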